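The ring of atoms in which the bonds change has six members at the saddle point of `Cl[C:4]([CH:2]=[CH2:9])=[CH2:6].COC(=O)C[CH:5]=[O:1]>>COC(=O)C[C@H:5]1[CH2:6][C:4](Cl)=[CH:2][CH2:9][O:1]1`: C6, C4, C2, C9, O1 and C5, and the transition state is endo. The step drawn here, read from left to right, is a hetero-Diels-Alder reaction of a diene with a heterodienophile. In the diene `[CH2:9]=[CH:2][C:4](=[CH2:6])Cl`, C4 carries the chlorine, a double bond joins C4 to the methylene end C6, and another double bond joins C2 to the methylene end C9. In the partner `COC(=O)C[CH:5]=[O:1]`, C5 is the aldehyde carbon, double-bonded to O1, and a methylene group links C5 to the ester group. Two bonds form: C6-C5 and C9-O1. C4-C2 rises to a double bond. C6-C4 drops to a single bond, C2-C9 drops to a single bond, and C5-O1 drops to a single bond. The product `COC(=O)C[C@H:5]1[CH2:6][C:4](Cl)=[CH:2][CH2:9][O:1]1` contains a six-membered ring with one oxygen, the chlorine on C4, and the ester side chain on C5. How high is the barrier to this step, what energy separates its two sides, and what does each number come to from level to level? The saddle point and the minima on both sides were optimised at B3LYP-D3(BJ)/def2-SVP in the gas phase; every other level is a single point on those structures. From here on, unless the sentence names something else, read every energy as electronic energy at B3LYP-D3(BJ)/def2-SVP in the gas phase and every barrier as measured from the separated molecules. The calculation gives the step a 15.3 kcal/mol barrier above the separated molecules, in electronic energy at B3LYP-D3(BJ)/def2-SVP in the gas phase. Its two ends are separated by a reaction energy of -29.7 kcal/mol between the separate, relaxed molecules of the two sides, in electronic energy at B3LYP-D3(BJ)/def2-SVP in the gas phase. The next level is B3LYP/def2-SVP, which shares the basis set and leaves out the dispersion term. Its single point yields a 24.8 kcal/mol barrier above the separated molecules, in electronic energy at B3LYP/def2-SVP//B3LYP-D3(BJ)/def2-SVP in the gas phase. For the two ends of the step, the same single point yields a reaction energy of -22.4 kcal/mol between the separate, relaxed molecules of the two sides, in electronic energy at B3LYP/def2-SVP//B3LYP-D3(BJ)/def2-SVP in the gas phase. What does the dispersion term contribute to the barrier? At B3LYP-D3(BJ)/def2-SVP, in electronic energy, the D3(BJ) dispersion term lowers the barrier, counted from the separated molecules, by 9.5 kcal/mol. A last single point on the same structures assigns the step a 19.6 kcal/mol barrier above the separated molecules, in electronic energy at M06-2X/6-311+G(d,p)//B3LYP-D3(BJ)/def2-SVP in the gas phase. Its two ends are separated by a reaction energy of -31.1 kcal/mol between the separate, relaxed molecules of the two sides, in electronic energy at M06-2X/6-311+G(d,p)//B3LYP-D3(BJ)/def2-SVP in the gas phase. Set against B3LYP-D3(BJ)/def2-SVP, M06-2X/6-311+G(d,p)//B3LYP-D3(BJ)/def2-SVP raises the barrier, counted from the separated molecules, by 4.3 kcal/mol; both barriers are in electronic energy in the gas phase.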